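On seeing `[CH:6]#[N+:3][NH-:5].C[C:1]#[C:7]c1ccccn1>>C[c:1]1[nH:5][n:3][cH:6][c:7]1-c1ccccn1`, the forecaster thought of a linear dipole with its two ends at C6 and N5. As drawn, from left to right, this step is a 1,3-dipolar cycloaddition of a nitrile imine to an alkyne. Partner A is `[CH:6]#[N+:3][NH-:5]`, which bears N3, N5 and C6, and partner B is `C[C:1]#[C:7]c1ccccn1`, which bears C1 and C7. Partner B carries a methyl group on C1 and a pyridine ring on C7. Two bonds form, C6-C7 and N5-C1. The product `Cc1[nH]ncc1-c1ccccn1` holds a five-membered ring.

What would a reader of these structures have to settle before any calculation? The forecaster began with the two new bonds. It reasoned that the nitrogen end was less polarizable, so C6-C7 should run ahead of N5-C1. It expected the methyl group on C1 to delay N5-C1 further. It expected C6-C7 to be clearly shorter than N5-C1 at the transition state, with both still long. Where on the path should that point lie? The forecaster argued that closing the ring would release a great deal of energy, and it concluded that the transition state should be early. The height of the barrier came next. The forecaster judged partner A a highly reactive dipole. It expected the pyridine ring to raise the barrier a little, and it expected the weakly bound complex to add to the climb. The forecaster guessed one figure for the barrier and one for each forming distance.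

Each of those figures needs testing, and the test needs a real saddle point. The calculation locates one with a single imaginary frequency of 350i cm-1. The path has a single stage.

Where do the forming bonds stand at that point? The saddle point has a C6-C7 distance of 2.30 Å at the transition state. The forecast of 2.20 Å for C6-C7 turned out 0.10 Å too short, which counts as a hit. The other forming bond needs the same check. The optimised structure has an N5-C1 distance of 2.49 Å. The forecast of 2.45 Å for N5-C1 turned out 0.04 Å too short, which counts as a hit. What is the distance still to cover? At the other end the ring has a C6-C7 distance of 1.43 Å at the product end of the path and an N5-C1 distance of 1.36 Å.

A distance says where the atoms are, so the next thing to ask is how much bond exists between them. Bond orders are Wiberg bond orders in the IAO basis and charges are IAO charges, at B3LYP-D3(BJ)/def2-SVP. The transition state shows C6-C7 with a bond order of 0.22 at the transition state and N5-C1 with a bond order of 0.18. C6-C7 has covered 17% of the way to its product bond order, and N5-C1 has covered 14% of the way to its product bond order. The two forming bonds have made 15% of their change in bond order on average. Now the place of the saddle on the path. The blind forecast that the transition state would be early holds: this is an early transition state. The bonds of the two partners that lose order also need a look, and here the structure has C6-N3 with a bond order of 2.17 at the transition state and C7-C1 with a bond order of 2.50. Does charge pass between the partners? Partner A has given up 0.05 e of charge at the transition state, and partner B has taken up 0.05 e of charge at the transition state.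

What remains is the cost. Here the level is ωB97M-V/def2-TZVP//B3LYP-D3(BJ)/def2-SVP in the gas phase, energies are told in electronic energy and a barrier is measured from the complex of the two partners, save where something else is named. The step as a whole has a -103.1 kcal/mol reaction energy in electronic energy between the minima at the two ends of the path at ωB97M-V/def2-TZVP//B3LYP-D3(BJ)/def2-SVP in the gas phase. What does the change of shape demand from each molecule? Partner A needs 10.1 kcal/mol of electronic energy to distort partner A into its transition-state shape at B3LYP-D3(BJ)/def2-SVP in the gas phase. Partner B needs 8.2 kcal/mol of electronic energy to distort partner B into its transition-state shape at B3LYP-D3(BJ)/def2-SVP in the gas phase. Against these stands an electronic interaction energy of -13.0 kcal/mol between the two distorted partners at the transition state at B3LYP-D3(BJ)/def2-SVP in the gas phase. Counted from the separated molecules, the calculation reports a barrier that comes to 5.4 kcal/mol in electronic energy above the separated molecules at B3LYP-D3(BJ)/def2-SVP in the gas phase. The height that the test requires is the one counted from the complex, and for this the calculation brings a barrier that comes to 16.5 kcal/mol in electronic energy above the complex of the two partners at ωB97M-V/def2-TZVP//B3LYP-D3(BJ)/def2-SVP in the gas phase. The blind forecast of 15.0 kcal/mol for the barrier in electronic energy above the complex of the two partners at ωB97M-V/def2-TZVP//B3LYP-D3(BJ)/def2-SVP in the gas phase turned out 1.5 kcal/mol too low, which counts as a hit.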